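`[cH:5]1[cH:1][n:11][n:9][cH:8][n:7]1.CC(C)C(=O)[CH:4]=[CH2:2]`

Two new bonds have to be made here, C1-C2 and C8-C4, and in the drawn structures no bond breaks outright. The ring partner is `[cH:5]1[cH:1][n:11][n:9][cH:8][n:7]1`: six atoms, with C5, C1, N11, N9, C8 and N7 in that order around it. C1 and C8 sit across the ring from each other, and these are the two carbons that take on new partners. The alkene partner is `[CH2:2]=[CH:4]C(=O)C(C)C`, a ketone with an isopropyl group on the carbonyl carbon. C2 is its bare methylene end, and C4 is the carbon that carries the carbonyl. C2 goes to C1, and C4 goes to C8.

Everything else is a change of bond order. C2-C4 drops to a single bond. In the ring, N11-N9 rises to a double bond and C5-N7 rises to a double bond, while C1-N11, N9-C8, C5-C1 and C8-N7 each drop to a single bond. The product as drawn, `CC(C)C(=O)[C@H:4]1[CH2:2][C@H:1]2[CH:5]=[N:7][C@@H:8]1[N:9]=[N:11]2`, is a cage: C1 and C8 are bridgeheads, joined by three bridges of two atoms each, namely N11 and N9, C5 and N7, and C2 and C4. The ketone side chain stays on C4 untouched.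

As drawn, from left to right, this step is a Diels-Alder reaction of an azine with an alkene.

For anyone planning to run this, the open questions are plain. How high is the barrier? Where on the path does the transition state lie? Do C1-C2 and C8-C4 change together or one after the other? And how much energy does the step give or take between the two ends of the path?

Some ground rules for the numbers: the level is B3LYP-D3(BJ)/def2-SVP in the gas phase and the energies are given in electronic energy, unless something else is named; a barrier is counted from the complex of the two partners. Also, the charges are IAO charges and the bond orders are of Wiberg's kind, in the IAO basis.

Walk along the path from the reactant end with an eye on the two gaps between the alkene and the ring: at 51% of the stretch of the path in which the bonds change the electronic energy at B3LYP-D3(BJ)/def2-SVP in the gas phase is 20.6 kcal/mol above the complex of the two partners, with C1-C2 at 2.06 Å (bond order 0.44), C8-C4 at 2.24 Å (0.32).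

That brings up the position of the saddle point. The transition state lies at 52% of the stretch of the path in which the bonds change, and judged by how far the bond changes have come, the transition state is central. How tall is the climb to it? The calculation gives a 20.6 kcal/mol barrier in electronic energy above the complex of the two partners at B3LYP-D3(BJ)/def2-SVP in the gas phase, with a 22.5 kcal/mol barrier in electronic energy above the complex of the two partners at ωB97M-V/def2-TZVP//B3LYP-D3(BJ)/def2-SVP in the gas phase right beside it.

Now the question of timing for the two new bonds. Along the path the bonds change in one stage. Taken one at a time, C1-C2 is half changed at 53% of the stretch of the path in which the bonds change, and C8-C4 is half changed at 63% of that stretch.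

Next along the path, the same two contacts are the thing to read, with the energy beside them: at 77% of the stretch of the path in which the bonds change the electronic energy at B3LYP-D3(BJ)/def2-SVP in the gas phase is 10.9 kcal/mol above the complex of the two partners, with C1-C2 at 1.74 Å (bond order 0.80), C8-C4 at 2.00 Å (0.64).

Note that the point at 77% of that stretch is not the path's end: its energy stands 19.2 kcal/mol above the minimum at the product end of the path. The step as a whole comes with a -8.3 kcal/mol reaction energy in electronic energy between the minima at the two ends of the path at B3LYP-D3(BJ)/def2-SVP in the gas phase. For steps of this kind the more reliable ωB97M-V/def2-TZVP puts the reaction energy about 6 kcal/mol lower than B3LYP-D3(BJ)/def2-SVP does, which would make it about -14 kcal/mol for this step.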